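Start at the board, and read what sits on the reacting atoms: `COC(=O)C[C:7]#[N+:6][S-:2].c1cc([CH:9]=[CH2:8])co1>>COC(=O)C[C:7]1=[N:6][S:2][C@H:9](c2ccoc2)[CH2:8]1`. On the left you have the nitrile sulfide, a chain of three atoms, C7, N6 and S2, with N6 in the middle. The formal positive charge stands on N6 and the formal negative charge on S2. C7 carries a methylene group, and on that methylene group sits the ester group, a methyl ester, so you find the ester one atom away from the reacting carbon. Next to it you have the alkene. Its C9 carries the furan ring and one hydrogen, while C8 is the bare methylene end with its two hydrogens. As drawn, from left to right, this step is a 1,3-dipolar cycloaddition of a nitrile sulfide to an alkene.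

Now read the right-hand side with me. You see C7 bonded to C8 and S2 bonded to C9, so two bonds form, C7-C8 and S2-C9. C8-C9 drops to a single bond. C7-N6 is drawn triple on the left and double on the right. N6 and S2 carry no formal charge on the right. Walk round the new ring and you pass C7, N6, S2, C9 and C8, then come back to C7. The ring on the right has five members. The furan ring now stands on C9, and the methylene group with its ester stands on C7. Both groups are drawn unchanged, and every atom of the two partners is still there in the one molecule on the right.

Two conventions hold from here on: barriers are counted from the complex of the two partners; unless something else is named they are given in electronic energy, in the gas phase, at B3LYP-D3(BJ)/def2-SVP, and by bond order is meant the Wiberg bond order in the IAO basis. Now you can walk the path from the reactant end.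

Where does the transition state lie? The transition state comes at 24% of the stretch of the path in which the bonds change, and judged by how far the bond changes have come, the transition state is early. You want C7-C8 and S2-C9 at that spot. 24% into the stretch of the path in which the bonds change, the electronic energy at B3LYP-D3(BJ)/def2-SVP in the gas phase stands at 13.6 kcal/mol above the complex of the two partners; C7-C8 is 2.17 Å long (bond order 0.31), S2-C9 is 3.03 Å long (0.18).

How high is that climb? In the calculation the step has a barrier of 13.6 kcal/mol in electronic energy above the complex of the two partners at B3LYP-D3(BJ)/def2-SVP in the gas phase. Right beside it stands a barrier of 18.2 kcal/mol in electronic energy above the complex of the two partners at ωB97M-V/def2-TZVP//B3LYP-D3(BJ)/def2-SVP in the gas phase. The path runs in one stage.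

Do C7-C8 and S2-C9 change together or one after the other? Along the path C7-C8 changes before S2-C9. C7-C8 is half changed at 33% of the stretch of the path in which the bonds change, and S2-C9 is half changed at 50% of that stretch.

Now look at C7-C8 and S2-C9 once more. 50% into the stretch of the path in which the bonds change, the electronic energy at B3LYP-D3(BJ)/def2-SVP in the gas phase stands at 1.3 kcal/mol above the complex of the two partners; C7-C8 is 1.66 Å long (bond order 0.83), S2-C9 is 2.85 Å long (0.46). The point at 50% of that stretch is not the path's end: its energy stands 35.0 kcal/mol above the minimum at the product end of the path. The calculation gives a reaction energy of -33.7 kcal/mol in electronic energy between the minima at the two ends of the path at B3LYP-D3(BJ)/def2-SVP in the gas phase. B3LYP-D3(BJ)/def2-SVP puts this step's reaction energy too high: on the same geometries ωB97M-V/def2-TZVP gives -43.1 kcal/mol.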